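`CC(=O)OCc1cc[c:6](-[c:7]2[n:1][o:5][c:4](=O)[o:9]2)cn1`

A: On the drawn reactant the pyridine carbon C6 carries a five-membered ring through C7. C7 is bonded to N1 and O9. N1 is bonded to O5, and C4, with its carbonyl oxygen, stands between O5 and O9. The ester group sits on a methylene carbon elsewhere on the pyridine ring.

B: What does the step do to that ring?

A: As drawn, the step is `CC(=O)OCc1cc[c:6](-[c:7]2[n:1][o:5][c:4](=O)[o:9]2)cn1>>CC(=O)OCc1cc[c:6]([N:1]=[C:7]=[O:9])cn1.O=[C:4]=[O:5]`. As drawn, from left to right, this step is a loss of carbon dioxide from a dioxazolone to an isocyanate (the Lossen type).

B: Which bonds change?

A: C6-N1 forms, while C6-C7, N1-O5 and C4-O9 break. C4 leaves with O5 as carbon dioxide, and C7 stays with N1 and O9 in the isocyanate.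

B: What would one expect from the structures alone?

A: The forecaster reasoned that N1-O5 would be the weakest link of the ring and would stretch first. It expected a central transition state that chiefly described ring opening.

B: And the shift of C6?

A: It reasoned that growing electron deficiency at N1 would drive that shift. C6-N1 should start to form while C6-C7 was still intact, and C6-C7 should break only on the descent. The path should run in two stages through one transition state, fragmentation and then migration.

B: And the height?

A: The forecaster judged that the barrier should stay under that of a simple homolysis.

B: Now the calculation.

A: What follows is electronic energy at B3LYP-D3(BJ)/def2-SVP in the gas phase wherever nothing else is named, with each barrier counted from the minimum at the reactant end of the path. The charges are IAO charges and the bond orders are of Wiberg's kind, in the IAO basis.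

B: Where does the transition state lie?

A: The transition state comes at 37% of the stretch of the path in which the bonds change. The blind forecast that the transition state would be central holds: judged by how far the bond changes have come at the transition state, 45% on average (under 40% early, over 60% late), the transition state is central; the per cent of the stretch says where it lies on the way, which is another measure.

B: How high does the path climb there?

A: The climb comes out as a 44.5 kcal/mol barrier in electronic energy above the minimum at the reactant end of the path at ωB97M-V/def2-TZVP//B3LYP-D3(BJ)/def2-SVP in the gas phase. Next to it stands a 41.9 kcal/mol barrier in electronic energy above the minimum at the reactant end of the path at B3LYP-D3(BJ)/def2-SVP in the gas phase. The blind forecast of 31.0 kcal/mol for the barrier in electronic energy above the minimum at the reactant end of the path at B3LYP-D3(BJ)/def2-SVP in the gas phase lies 10.9 kcal/mol under the calculated value.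

B: Do the bonds change together or one after the other?

A: Along the path N1-O5 changes before C6-N1. Along the path C6-C7 lags behind C4-O9. Now C6-N1 against C6-C7. The blind forecast that C6-N1 would change before C6-C7 along the path stays open: the calculation does not settle it.

B: And the shape of the path?

A: The forecast that the path would run in two stages does not hold: the path runs in one stage.

B: What do C6-N1 and N1-O5 look like further along?

A: 49% into the stretch of the path in which the bonds change, the electronic energy at B3LYP-D3(BJ)/def2-SVP in the gas phase stands at 38.2 kcal/mol above the minimum at the reactant end of the path; C6-N1 is 2.00 Å long (bond order 0.33), C6-C7 is 1.56 Å long (0.74), N1-O5 is 2.12 Å long (0.14), C4-O9 is 2.30 Å long (0.09).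

B: And C6-C7 at the close of the stretch?

A: 100% into that stretch the energy stands at -16.1 kcal/mol; C6-N1 is 1.44 Å long (bond order 0.93), C6-C7 is 2.04 Å long (0.08), N1-O5 is 2.72 Å long (0.00), C4-O9 is 2.58 Å long (0.01). The point at 100% of that stretch is not the path's end: its energy stands 30.3 kcal/mol above the minimum at the product end of the path. The calculation gives a reaction energy of -46.4 kcal/mol in electronic energy between the minima at the two ends of the path at B3LYP-D3(BJ)/def2-SVP in the gas phase.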